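In the reactant `CC(C)(C)O/[CH:4]=[CH:1]\[O:6][CH2:2][CH:5]=[CH2:8]` an ether oxygen, O6, links a vinyl unit, C4 and C1, to an allyl unit, C2, C5 and C8. C4 carries a tert-butoxy group, and the two oxygen substituents stand on the same side of the double bond between C4 and C1. The allyl carbons carry only hydrogen. On the way to the product `CC(C)(C)O[C@@H:4]([CH2:8][CH:5]=[CH2:2])[CH:1]=[O:6]`, C4-C8 forms and O6-C2 breaks. C1-O6 rises to a double bond and C2-C5 rises to a double bond, while C4-C1 drops to a single bond and C5-C8 drops to a single bond. At the transition state the reacting atoms form a ring of six atoms in a chair shape.

The forecaster reasoned, probably mistakenly, that the extra oxygen on C4 would stabilise positive character developing next to the ether oxygen; in the usual picture that character lies on the allyl unit, while C4 belongs to the enolate-like part. It reasoned that the bare allyl part should add no cost, and, mistakenly, that the tert-butoxy group could take a pseudo-equatorial place in the chair, where the Z double bond in fact holds it pseudo-axial. The barrier was therefore expected to lie somewhat below that of the parent allyl vinyl ether. For the reaction energy, the forecaster argued that the new carbonyl group should supply the driving force. It thought that the alkoxy group would stabilise the aldehyde less than it did the enol ether, so that the release of energy should be trimmed slightly.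

The convention for the energies comes next: barriers are counted from the reactant at its lowest located minimum; unless something else is named they are given in electronic energy, in the gas phase, at ωB97M-V/def2-TZVP//B3LYP-D3(BJ)/def2-SVP. For this saddle point the calculation yields a barrier in electronic energy above the reactant at its lowest located minimum at ωB97M-V/def2-TZVP//B3LYP-D3(BJ)/def2-SVP in the gas phase that comes to 30.3 kcal/mol. The blind forecast of 27.0 kcal/mol for the barrier in electronic energy above the reactant at its lowest located minimum at ωB97M-V/def2-TZVP//B3LYP-D3(BJ)/def2-SVP in the gas phase was 3.3 kcal/mol too low. The two sides of the step are separated by a -20.5 kcal/mol reaction energy in electronic energy between the separate, relaxed molecules of the two sides at ωB97M-V/def2-TZVP//B3LYP-D3(BJ)/def2-SVP in the gas phase. On the energy of reaction, the blind forecast of -17.0 kcal/mol for the reaction energy in electronic energy between the separate, relaxed molecules of the two sides at ωB97M-V/def2-TZVP//B3LYP-D3(BJ)/def2-SVP in the gas phase was 3.5 kcal/mol too high.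

The same saddle point can be quoted in other kinds of energy. Zero-point energy is the vibrational energy that a molecule keeps even in its lowest vibrational state. Including it leads to a barrier in electronic energy with zero-point energy above the reactant at its lowest located minimum at ωB97M-V/def2-TZVP//B3LYP-D3(BJ)/def2-SVP in the gas phase that comes to 28.9 kcal/mol. The thermal terms then lead to a barrier in enthalpy above the reactant at its lowest located minimum at ωB97M-V/def2-TZVP//B3LYP-D3(BJ)/def2-SVP in the gas phase that comes to 28.4 kcal/mol. With the entropy term the result is a barrier in free energy (harmonic, 1 atm) above the reactant at its lowest located minimum at ωB97M-V/def2-TZVP//B3LYP-D3(BJ)/def2-SVP in the gas phase that comes to 30.6 kcal/mol. Treating the low modes differently produces a barrier in free energy (low modes after Grimme, 1 atm) above the reactant at its lowest located minimum at ωB97M-V/def2-TZVP//B3LYP-D3(BJ)/def2-SVP in the gas phase that comes to 29.9 kcal/mol. Changing the standard state leaves a barrier in free energy (low modes after Grimme, 1 M) above the reactant at its lowest located minimum at ωB97M-V/def2-TZVP//B3LYP-D3(BJ)/def2-SVP in the gas phase that comes to 29.9 kcal/mol.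

The level of theory is the next variable: on the geometries optimised at B3LYP-D3(BJ)/def2-SVP, the saddle point's and those of the minima on both sides, the barrier in electronic energy above the reactant at its lowest located minimum in the gas phase comes to 24.5 kcal/mol at B3LYP-D3(BJ)/def2-SVP, 26.7 kcal/mol at B3LYP/6-31G(d), 27.6 kcal/mol at PBE0-D3(BJ)/def2-SVP, 29.7 kcal/mol at ωB97X-D/6-311+G(d,p) and 30.3 kcal/mol at ωB97M-V/def2-TZVP. Against the level of the geometry itself, going from B3LYP-D3(BJ)/def2-SVP to ωB97X-D/6-311+G(d,p)//B3LYP-D3(BJ)/def2-SVP, in electronic energy in the gas phase, raises the barrier, counted from the reactant at its lowest located minimum, by 5.2 kcal/mol. The medium comes last. For toluene, going from the gas phase to the SMD (solvation model based on density) continuum model of toluene at B3LYP-D3(BJ)/def2-SVP, in electronic energy, lowers the barrier, counted from the reactant at its lowest located minimum, by 1.4 kcal/mol. For acetonitrile, going from the gas phase to the SMD (solvation model based on density) continuum model of acetonitrile at B3LYP-D3(BJ)/def2-SVP, in electronic energy, lowers the barrier, counted from the reactant at its lowest located minimum, by 2.8 kcal/mol.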